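What could the forecaster see, and what not? It saw the drawn structures and the list of bonds that change; it saw no energy, no length and no bond order. The reactant is `C[N+:3](C)([O-:6])[C@H:5]1CC[CH2:1]1`. A four-membered carbon ring carries on C5 a nitrogen, N3, which bears two methyl groups and the oxide oxygen O6; nitrogen is drawn with a positive formal charge and oxygen with a negative one. C1 is the ring neighbour of C5 and carries H1. The products are `C[N:3](C)[OH:6]` and `C1C[CH:1]=[CH:5]1`. Reading one side against the other, H1-O6 forms, H1-C1 breaks and C5-N3 breaks.

How did the reasoning go from there? The forecaster pictured the oxide oxygen as an internal base that would take the hydrogen from the neighbouring ring carbon while nitrogen departs. The forecaster reasoned that these changes should happen jointly in one cyclic arrangement of the reacting atoms. It reasoned that the four-membered ring should offer a hydrogen on the same side as nitrogen, so that the alignment should cost little. The forecaster argued that a double bond inside so small a ring should be unfavourable, and that part of this penalty should already be paid at the top of the path. Weighing the two, it expected a barrier somewhat above the usual range for this kind of elimination. For the geometry, the forecaster expected the bond from carbon to nitrogen to be stretched but not gone. The hydrogen was expected to be roughly midway between carbon and oxygen. The forecaster thought that bond making and bond breaking would keep pace, and from that it expected a central transition state.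

What has to be known first? The geometry at the saddle point, set against the ends of the path. For the hydrogen, the starting point is H1-C1 at 1.10 Å at the reactant end of the path, and its destination is H1-O6 at 0.97 Å at the product end of the path. Where does it stand in between? The optimised saddle point has H1-C1 at 1.36 Å at the transition state and H1-O6 at 1.24 Å. The forecast of 1.30 Å for H1-O6 was 0.06 Å too long, which counts as a hit.

Next the leaving group. The reactant minimum has C5-N3 at 1.53 Å at the reactant end of the path, and at the top of the path the calculation finds C5-N3 at 2.10 Å at the transition state. On this distance, the forecast of 2.05 Å for C5-N3 was 0.05 Å too short, which counts as a hit.

Lengths of different kinds of bond are hard to set side by side, and another yardstick is needed. Here charges are IAO charges and bond orders are Wiberg bond orders in the IAO basis, at B3LYP-D3(BJ)/def2-SVP. By this yardstick the saddle point shows H1-O6 with a bond order of 0.44 at the transition state and H1-C1 with a bond order of 0.44. For the bond to nitrogen, the bond order of C5-N3 at the transition state, 0.38, is smaller than that of H1-C1, 0.44. The ring bond between the two reacting carbons is C1-C5 with a bond order of 1.34 at the transition state. How far has each bond come on its own scale? H1-O6 stands at 52% of its change in bond order, and H1-C1 stands at 54% of its change in bond order. C5-N3 stands at 57% of its change in bond order. At the transition state, H1-O6, H1-C1 and C5-N3 are about equally far along. The path has a single stage. As to where the saddle point lies between the two ends, the blind forecast that the transition state would be central holds: this is a central transition state.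

Does charge move as the hydrogen crosses? Oxygen goes from -0.71 e on O6 at the reactant end of the path to -0.49 e on O6 at the transition state. Nitrogen goes from 0.28 e on N3 at the reactant end of the path to 0.10 e on N3 at the transition state.

There remains the question of height, and it needs a convention: energies are given in free energy (low modes after Grimme, 1 atm) at ωB97M-V/def2-TZVP//B3LYP-D3(BJ)/def2-SVP in the gas phase, unless something else is named, and a barrier is counted from the minimum at the reactant end of the path. Between its two ends the step has a 4.8 kcal/mol reaction energy in free energy (low modes after Grimme, 1 atm) between the minima at the two ends of the path at ωB97M-V/def2-TZVP//B3LYP-D3(BJ)/def2-SVP in the gas phase. The climb itself comes out as a barrier of 29.8 kcal/mol in free energy (low modes after Grimme, 1 atm) above the minimum at the reactant end of the path at ωB97M-V/def2-TZVP//B3LYP-D3(BJ)/def2-SVP in the gas phase. The blind forecast of 31.0 kcal/mol for the barrier in free energy (low modes after Grimme, 1 atm) above the minimum at the reactant end of the path at ωB97M-V/def2-TZVP//B3LYP-D3(BJ)/def2-SVP in the gas phase was 1.2 kcal/mol too high, which counts as a hit.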